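`CC(=O)O[CH2:1][CH2:8][O:4][CH:7]=[O:2]`

Formate pair, notes to self. Both reactants carry a formyl group on O4: `CC(=O)O[CH2:1][CH2:8][O:4][CH:7]=[O:2]` and `C[CH2:1][CH2:8][O:4][CH:7]=[O:2]`. O4 sits on C8, a methylene carbon, and C8 sits on C1, which carries H1. The group on O4 is 2-acetoxyethyl in one member and propyl in the other. Seen from the reacting atoms, the one change stands right on C1: an acetoxy group in the first, a methyl group in the second. C1 is itself a reacting atom. H1-O2 forms, H1-C1 breaks and C8-O4 breaks, while C1-C8 and C7-O4 rise to double bonds and C7-O2 drops to a single bond. The reacting atoms form a ring of six atoms at the transition state in both members. Each member gives formic acid plus an alkene, `C=COC(C)=O` from the 2-acetoxyethyl member and `C=CC` from the propyl member.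

The forecaster expected a partial positive charge on C8 at the transition state. It reasoned that the methyl group on C1 should ease that charge by mild electron release. The forecaster thought the acetoxy group would make H1 somewhat more acidic and would help the hydrogen transfer. It reasoned that the same group would also pull on C8 inductively and hurt the charge there. The forecaster judged that this penalty would outweigh the acidity gain. It expected dipolar repulsion between the two ester groups to add a further cost. The forecaster concluded that the propyl member would have the lower barrier, and it guessed a figure for the gap.

Energies are given in electronic energy at ωB97M-V/def2-TZVP//B3LYP-D3(BJ)/def2-SVP in the gas phase, unless something else is named, and a barrier is counted from the reactant at its lowest located minimum. The blind forecast that the propyl member would have the lower barrier holds: the barrier in electronic energy above the reactant at its lowest located minimum at ωB97M-V/def2-TZVP//B3LYP-D3(BJ)/def2-SVP in the gas phase for the propyl member, 53.7 kcal/mol, is lower than that for the 2-acetoxyethyl member, 56.5 kcal/mol. The barrier in electronic energy above the reactant at its lowest located minimum at ωB97M-V/def2-TZVP//B3LYP-D3(BJ)/def2-SVP in the gas phase of the 2-acetoxyethyl member lies 2.8 kcal/mol above that of the propyl member. On the size of that gap, the blind forecast of 1.5 kcal/mol for the gap by which the propyl member would lie below the other, both barriers taken in electronic energy above the reactant at its lowest located minimum at ωB97M-V/def2-TZVP//B3LYP-D3(BJ)/def2-SVP in the gas phase, came out 1.3 kcal/mol too small, which counts as a hit.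

Now the two transition states, bond by bond. Charges are IAO charges and bond orders are Wiberg bond orders in the IAO basis, at B3LYP-D3(BJ)/def2-SVP. The transition state is central in both members.

The varied group stands on C1, and H1 is the atom that moves away from it. At the receiving end of that transfer, H1-O2 at the transition state of the propyl member, 1.33 Å, is longer than that bond at the transition state of the 2-acetoxyethyl member, 1.28 Å. The two members are about the same in the H1-C1 distance, the charge on H1, the charge on O4 and the charge on O2, all at the transition state.

C8-O4 is the other bond that breaks, and C8 stands next to the carbon with the varied group. Across the pair, C8-O4 at the transition state of the propyl member, 2.02 Å, is longer than that bond at the transition state of the 2-acetoxyethyl member, 1.98 Å. Within the 2-acetoxyethyl member, at the transition state of the 2-acetoxyethyl member, C8-O4 and H1-C1 are about equally far along.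

At the product end of the step, the reaction energy in electronic energy between the separate, relaxed molecules of the two sides at ωB97M-V/def2-TZVP//B3LYP-D3(BJ)/def2-SVP in the gas phase for the propyl member, 17.3 kcal/mol, and that for the 2-acetoxyethyl member, 16.9 kcal/mol, are about the same.

That leaves the two carbons of the new double bond, as they stand in the transition states. The charge on C8 at the transition state of the 2-acetoxyethyl member, -0.07 e, is more negative than that at the transition state of the propyl member, -0.04 e. By these IAO charges, the forecast of a partial positive charge on C8 itself does not hold. The carbon with the varied group comes next: the charge on C1 at the transition state of the 2-acetoxyethyl member, -0.14 e, is more positive than that at the transition state of the propyl member, -0.30 e.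

Does the charge on C1 go along with the barrier in this pair?

In this pair the lower barrier in electronic energy above the reactant at its lowest located minimum at ωB97M-V/def2-TZVP//B3LYP-D3(BJ)/def2-SVP in the gas phase goes with the more negative charge on C1 at the transition state.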